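You can begin with the groups on and next to the reacting atoms, and you have them all in the reaction as drawn: `FC(F)[C:4]#[N+:8][S-:2].FC(F)(F)Oc1ccc([C:3]#[N:9])cc1>>FC(F)[c:4]1[n:8][s:2][c:3](-c2ccc(OC(F)(F)F)cc2)[n:9]1`. As drawn, from left to right, this step is a 1,3-dipolar cycloaddition of a nitrile sulfide to a nitrile.

What sits on the nitrile sulfide, `FC(F)[C:4]#[N+:8][S-:2]`? Its carbon, C4, carries a difluoromethyl group: one carbon bearing two fluorines and a hydrogen. C4 is triple-bonded to N8, which has a formal positive charge, and N8 carries S2, the terminal atom, with a formal negative charge. And the nitrile, `FC(F)(F)Oc1ccc([C:3]#[N:9])cc1`? Here C3 is triple-bonded to N9 and carries a benzene ring, with a trifluoromethoxy group at the ring position opposite C3. N9 is the terminal atom and bears nothing beyond C3. None of the four atoms at the ends of these two molecules, C4, S2, C3 and N9, bears a hydrogen.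

Which atoms meet? The nitrile sulfide offers C4 and S2 as its ends, and the nitrile offers C3 and N9. Two bonds form: C4-N9 joins the carbon of the one molecule to the nitrogen of the other, and S2-C3 joins the sulfur to the nitrile carbon. N8, the atom between C4 and S2, takes no new partner. C4-N8 and N9-C3 are drawn triple on the left and as ring bonds on the right. What is new in `FC(F)[c:4]1[n:8][s:2][c:3](-c2ccc(OC(F)(F)F)cc2)[n:9]1`? A five-membered ring of C4, N8, S2, C3 and N9, with the difluoromethyl group on C4, the substituted benzene ring on C3, and no formal charges.

Electronic energies in the gas phase, barriers from the separated molecules; both levels on geometries from B3LYP-D3(BJ)/def2-SVP. From M06-2X/def2-TZVP to ωB97M-V/def2-TZVP this step's barrier goes from 7.8 kcal/mol to 6.0 kcal/mol: by -1.8 kcal/mol. That move has a median of -1.8 kcal/mol in its class (30 steps computed alike) and runs from -1.9 kcal/mol to -1.0 kcal/mol in eight of ten: this step lies inside that span. Add the class's median to a barrier at M06-2X/def2-TZVP: in eight of ten or more of these steps the sum lay within 0.8 kcal/mol of the barrier at ωB97M-V/def2-TZVP; on a next step of the class allow for as much. For this step too the sum came within the allowance: 6.0 kcal/mol, 0.0 kcal/mol from its barrier at ωB97M-V/def2-TZVP; taken as it is, the barrier at M06-2X/def2-TZVP misses that at ωB97M-V/def2-TZVP by 1.8 kcal/mol; this step is itself among the 30 steps counted.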